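Which number do I give when somebody asks for the barrier of this step?

Start with the ring of six reacting atoms at the transition state of the step `COC(=O)[c:1]1o[cH:5][cH:8][cH:6]1.Clc1ccccc1[CH:4]=[O:7]>>COC(=O)[C@:1]12O[C@H:5]([CH:8]=[CH:6]1)[C@H:4](c1ccccc1Cl)[O:7]2`. Going round that ring we meet C1, C6, C8, C5, C4 and O7. The ester group stands on C1, and the chlorinated benzene ring stands on C4, the aldehyde carbon. C5-C4 forms and C1-O7 forms, so the aldehyde joins the five-membered ring across C1 and C5. C6-C1 drops to a single bond, C5-C8 drops to a single bond, and C8-C6 rises to a double bond. C4-O7 drops to a single bond. The transition state is endo.

As drawn, from left to right, this step is a hetero-Diels-Alder reaction of a diene with a heterodienophile.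

How high does the saddle point stand above the two separated molecules, and does its height stay one number when the kind of energy, the level or the medium changes?

From here on, energies are given in electronic energy at ωB97M-V/def2-TZVP//B3LYP-D3(BJ)/def2-SVP in the gas phase and a barrier is counted from the separated molecules, unless something else is named. The calculation gives the step a barrier of 24.8 kcal/mol in electronic energy above the separated molecules at ωB97M-V/def2-TZVP//B3LYP-D3(BJ)/def2-SVP in the gas phase.

Now walk through the kinds of energy, keeping the one saddle point. Zero-point energy comes in with a barrier of 25.9 kcal/mol in electronic energy with zero-point energy above the separated molecules at ωB97M-V/def2-TZVP//B3LYP-D3(BJ)/def2-SVP in the gas phase. The enthalpy of activation is the difference in enthalpy between the transition state and the reactants, the heat taken up at constant pressure in reaching the saddle point. For this step the computed value is a barrier of 25.3 kcal/mol in enthalpy above the separated molecules at ωB97M-V/def2-TZVP//B3LYP-D3(BJ)/def2-SVP in the gas phase. Free energy in the harmonic treatment brings a barrier of 39.5 kcal/mol in free energy (harmonic, 1 atm) above the separated molecules at ωB97M-V/def2-TZVP//B3LYP-D3(BJ)/def2-SVP in the gas phase. With the low modes handled after Grimme, the step carries a barrier of 40.7 kcal/mol in free energy (low modes after Grimme, 1 atm) above the separated molecules at ωB97M-V/def2-TZVP//B3LYP-D3(BJ)/def2-SVP in the gas phase. The standard state is the remaining choice. In the harmonic treatment the step then has a barrier of 37.6 kcal/mol in free energy (harmonic, 1 M) above the separated molecules at ωB97M-V/def2-TZVP//B3LYP-D3(BJ)/def2-SVP in the gas phase. With the Grimme treatment of the low modes, the corresponding figure is a barrier of 38.8 kcal/mol in free energy (low modes after Grimme, 1 M) above the separated molecules at ωB97M-V/def2-TZVP//B3LYP-D3(BJ)/def2-SVP in the gas phase.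

What happens when the method changes and the geometries stay? In the calculation, level after level on the same structures (the saddle point and the minima on both sides, from B3LYP-D3(BJ)/def2-SVP), the barrier in electronic energy above the separated molecules in the gas phase reads 25.3 kcal/mol at B3LYP-D3(BJ)/def2-SVP, 27.0 kcal/mol at M06-2X/def2-TZVP, 20.9 kcal/mol at PBE0-D3(BJ)/def2-SVP, 28.7 kcal/mol at ωB97X-D/def2-TZVP and 24.8 kcal/mol at ωB97M-V/def2-TZVP. Each method can also be read as a step away from the one that made the geometries. Taking them one at a time, set against B3LYP-D3(BJ)/def2-SVP, M06-2X/def2-TZVP//B3LYP-D3(BJ)/def2-SVP raises the barrier, counted from the separated molecules, by 1.7 kcal/mol; both barriers are in electronic energy in the gas phase. For the next method, set against B3LYP-D3(BJ)/def2-SVP, ωB97X-D/def2-TZVP//B3LYP-D3(BJ)/def2-SVP raises the barrier, counted from the separated molecules, by 3.4 kcal/mol; both barriers are in electronic energy in the gas phase. And for the remaining one, set against B3LYP-D3(BJ)/def2-SVP, PBE0-D3(BJ)/def2-SVP//B3LYP-D3(BJ)/def2-SVP lowers the barrier, counted from the separated molecules, by 4.4 kcal/mol; both barriers are in electronic energy in the gas phase.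

Does a surrounding medium shift the height of the saddle point? With the first continuum model, the barrier, counted from the separated molecules, rises by 1.4 kcal/mol on the way from the gas phase into a conductor-like polarizable continuum model of acetonitrile, at B3LYP-D3(BJ)/def2-SVP, in electronic energy. With the second, the barrier, counted from the separated molecules, moves by 0.7 kcal/mol on the way from the gas phase into the SMD (solvation model based on density) continuum model of acetonitrile, at B3LYP-D3(BJ)/def2-SVP, in electronic energy: the two values count as about the same. Passing to the other medium, the barrier, counted from the separated molecules, moves by 0.8 kcal/mol on the way from the gas phase into a conductor-like polarizable continuum model of toluene, at B3LYP-D3(BJ)/def2-SVP, in electronic energy: the two values count as about the same. And with its second model, the barrier, counted from the separated molecules, moves by 0.9 kcal/mol on the way from the gas phase into the SMD (solvation model based on density) continuum model of toluene, at B3LYP-D3(BJ)/def2-SVP, in electronic energy: the two values count as about the same.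

Where does the step lead? The path ends at `COC(=O)[C@@]12C=C[C@@H](O1)[C@H](c1ccccc1Cl)O2`. The step has a reaction energy that comes to 24.6 kcal/mol in electronic energy between the minima at the two ends of the path at B3LYP-D3(BJ)/def2-SVP in the gas phase. It also has a reaction energy that comes to 14.6 kcal/mol in electronic energy between the minima at the two ends of the path at ωB97M-V/def2-TZVP//B3LYP-D3(BJ)/def2-SVP in the gas phase.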